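The aldehyde `C[CH:7]=[O:5]` carries a methyl group and the hydrogen H7 on its carbonyl carbon C7, which is doubly bonded to O5. The alkyne `CC(C)[C:6]#[CH:3]` has an isopropyl group on the internal carbon C6, while the terminal carbon C3 bears only a hydrogen.

What has to happen to reach `CC(C)/[CH:6]=[CH:3]/[O+:5]=[C-:7]/C`? C7-H7 breaks. C6-H7 forms. C3-O5 forms. In the product as drawn, C6-C3 drops to a double bond, O5 carries a formal positive charge and C7 a formal negative one. At the transition state the reacting atoms form a ring of five atoms.

How high would one put the barrier from the structures alone? The forecaster reasoned that the two partners have no polarization that could drive the exchange. It reasoned that the methyl and isopropyl groups would give no real help and that the product should be of high energy, so a very large barrier was expected.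

Where would the transition state lie? The forecaster argued that the step should be strongly uphill, so the transition state was expected to resemble the product and to be late.

In what sequence would the bonds change? The forecaster thought that O5 could not reach across to C3 until C7 had begun to give up its hydrogen. C7-H7 was therefore expected to stretch first and C6-H7 to consolidate next, with the carbon-oxygen bond expected to close only past the saddle point. The forecaster pictured a path with one transition state that would run in two stages, hydrogen transfer and then closure at oxygen.

Two conventions are needed to follow the path. On energies, what follows is electronic energy at B3LYP-D3(BJ)/def2-SVP in the gas phase wherever nothing else is named, with each barrier counted from the complex of the two partners. On bonding, by bond order is meant the Wiberg bond order in the IAO basis.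

Where do H7 and O5 stand near the reactant end of the path? In the calculation, 2% into the stretch of the path in which the bonds change, the electronic energy at B3LYP-D3(BJ)/def2-SVP in the gas phase stands at 22.8 kcal/mol above the complex of the two partners; C6-H7 is 2.15 Å long (bond order 0.04), C3-O5 is 2.20 Å long (0.09), C7-H7 is 1.13 Å long (0.86).

How high is the top? The path passes over a barrier of 49.6 kcal/mol in electronic energy above the complex of the two partners at B3LYP-D3(BJ)/def2-SVP in the gas phase. On the same geometries the second method gives a barrier of 55.2 kcal/mol in electronic energy above the complex of the two partners at ωB97M-V/def2-TZVP//B3LYP-D3(BJ)/def2-SVP in the gas phase. The blind forecast of 45.0 kcal/mol for the barrier in electronic energy above the complex of the two partners at B3LYP-D3(BJ)/def2-SVP in the gas phase came out 4.6 kcal/mol too low.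

Where on the path is that top? By the calculation, the transition state comes at 34% of the stretch of the path in which the bonds change. On its position, the blind forecast that the transition state would be late does not hold: judged by how far the bond changes have come, the transition state is central.

How do the two bonds to H7 share the transfer? Computed along the path, C7-H7 reaches half of its change at 30% of the stretch of the path in which the bonds change, and C6-H7 reaches half of its change at 31% of that stretch. As to the sequence, the blind forecast that C7-H7 would change before C6-H7 along the path does not hold: along the path C7-H7 and C6-H7 change together.

What of the bond to oxygen at the saddle point? There, at the transition state, C7-H7 is further along than C3-O5.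

What remains to look at near the product end is the hydrogen at C6 and the contact between C3 and O5. The geometry there shows that 75% into the stretch of the path in which the bonds change, the electronic energy at B3LYP-D3(BJ)/def2-SVP in the gas phase stands at 38.8 kcal/mol above the complex of the two partners; C6-H7 is 1.10 Å long (bond order 0.83), C3-O5 is 1.49 Å long (0.88), C7-H7 is 1.96 Å long (0.08).

Does the path divide into parts? The blind forecast that the path would run in two stages does not hold: the path has a single stage.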